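Let us start with what the forecaster could see, and what not. It had the two drawn structures, the list of bonds that change, the level and the medium; it had no energy, no length and no bond order. On the board we have the reactant `CO[C:7](C[O:9][C:4](=O)O)=[CH2:2]` and the product `CO[C:7]1([CH2:2][C:4](=O)O)C[O:9]1`. Reading the labels: C2 is the terminal methylene carbon of the double bond, C7 is its neighbour and bears the methoxy group, O9 is the oxygen that ties the chain to C4, and C4 carries a carbonyl oxygen and a hydroxyl group. C4-C2 forms, C7-O9 forms, C4-O9 breaks, and C7-C2 drops to a single bond. In the product, C7 and O9 sit in a small ring with the methylene carbon between them.

Now the reasoning from the structures alone. The forecaster reasoned that the methoxy group would make C2 the attacking end and would help C7 carry positive charge as O9 comes in. It thought that C4 would be a reasonable partner for that attack. The forecaster argued that the motion asks for a great deal in a single event, without a catalyst and with charge being separated, so the climb should be a hard one. The forecaster assumed that the product would lie above the reactant, and it reasoned that the saddle point should therefore come late. It pictured the breaking bond at O9 as stretched, and it expected the forming bond at O9 to stand at the same distance.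

We turn to the calculation, geometry ahead of energy. The reacting atoms C2, C4, O9 and C7 form a ring of four atoms at the saddle point. The optimised structure has C7-O9 measuring 2.08 Å at the transition state. The forecast of 2.05 Å for C7-O9 was 0.03 Å too short, which counts as a hit. Across the ring we find C4-O9 measuring 1.70 Å. On this bond, the forecast of 2.05 Å for C4-O9 was 0.35 Å too long. The carbon-carbon contact completes the set, with C4-C2 measuring 1.74 Å.

How far has each bond come? A word on definitions: by bond order is meant the Wiberg bond order in the IAO basis, by charge the IAO charge, at B3LYP-D3(BJ)/def2-SVP. Bond by bond, C4-C2 has covered 68% of the way to its product bond order at the transition state, while C4-O9 has covered 50% of the way to its product bond order. For the ring closure at oxygen, C7-O9 has covered 19% of the way to its product bond order. On average the three forming and breaking bonds stand at 45% of their change in bond order. As for where the saddle point lies, the blind forecast that the transition state would be late does not hold: the transition state is central.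

What remains is the height. Our convention: barriers are counted from the minimum at the reactant end of the path; unless something else is named they are given in electronic energy, in the gas phase, at ωB97M-V/def2-TZVP//B3LYP-D3(BJ)/def2-SVP. From the reactant minimum the calculation gives a barrier of 58.5 kcal/mol in electronic energy above the minimum at the reactant end of the path at ωB97M-V/def2-TZVP//B3LYP-D3(BJ)/def2-SVP in the gas phase. The blind forecast of 47.0 kcal/mol for the barrier in electronic energy above the minimum at the reactant end of the path at ωB97M-V/def2-TZVP//B3LYP-D3(BJ)/def2-SVP in the gas phase was 11.5 kcal/mol too low.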